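How high is the barrier for `C1COC(C[C:7](=[O:1])[CH2:2][SiH3:4])O1>>C1COC(C[C:7]([O:1][SiH3:4])=[CH2:2])O1`, and what does its transition state look like?

Start with what the forecaster could see: the two structures, the bonds that change, the level, the medium and the question. It could see no number of the calculation. So let us read the drawing first, atom by atom, as it did.

On the left, `[O:1]=[C:7]([CH2:2][SiH3:4])CC1OCCO1` has Si4 on C2, C2 is bonded to C7, and C7 carries O1 as a carbonyl oxygen. A side chain ends in a five-membered ring holding two oxygens, and that ring is drawn alike on both sides. On the right, `[CH2:2]=[C:7](CC1OCCO1)[O:1][SiH3:4]` has Si4 on O1, and C2 and C7 are doubly bonded. Si4-O1 forms and Si4-C2 breaks. C2-C7 rises to a double bond, and C7-O1 drops to a single bond.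

As drawn, from left to right, this step is a 1,3-shift of a silyl group from carbon to oxygen.

From these structures the forecaster pictured a cyclic transition state through Si4, C2, C7 and O1. Silicon would be bonded partly to both C2 and O1 there, with its three hydrogens arranged around it. The forecaster reasoned that the barrier would come from the cost of that cyclic arrangement. It expected a further cost in twisting the silyl group out of the plane of the carbonyl so that silicon could reach O1.

For the lengths, Si4-C2 should be stretched beyond a normal silicon-carbon single bond. Si4-O1 should be well developed and should still be longer than a normal silicon-oxygen single bond.

The last question was where the saddle point would stand. The forecaster argued that the stronger bond on the product side would pull the saddle point a little toward the reactant. It judged that the simultaneous reorganisation of the pi system would make the whole look balanced. It concluded that the transition state would be central.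

Now let us walk through the computed path in order: its shape, its energies, its lengths, and then its bond orders.

The path has a single stage, and its saddle point has a single imaginary frequency of 494i cm-1.

For the energies that come now, barriers are counted from the reactant at its lowest located minimum; unless something else is named they are given in free energy (low modes after Grimme, 1 M), in the gas phase, at ωB97M-V/def2-TZVP//B3LYP-D3(BJ)/def2-SVP. For this step the calculation gives a barrier in free energy (low modes after Grimme, 1 M) above the reactant at its lowest located minimum at ωB97M-V/def2-TZVP//B3LYP-D3(BJ)/def2-SVP in the gas phase that comes to 27.0 kcal/mol. The blind forecast of 29.0 kcal/mol for the barrier in free energy (low modes after Grimme, 1 M) above the reactant at its lowest located minimum at ωB97M-V/def2-TZVP//B3LYP-D3(BJ)/def2-SVP in the gas phase lies 2.0 kcal/mol over the calculated value and counts as a hit. The step as a whole comes with a -6.7 kcal/mol reaction energy in free energy (low modes after Grimme, 1 M) between the separate, relaxed molecules of the two sides at ωB97M-V/def2-TZVP//B3LYP-D3(BJ)/def2-SVP in the gas phase.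

Next take the two bonds to silicon, one at a time. For the breaking bond, the calculation pairs Si4-C2 measuring 1.90 Å at the reactant end of the path with Si4-C2 measuring 2.25 Å at the transition state. The forecast of 2.25 Å for Si4-C2 is exactly the calculated value and counts as a hit. On the forming side, the optimised structures pair Si4-O1 measuring 1.68 Å at the product end of the path with Si4-O1 measuring 1.94 Å at the transition state. The forecast of 1.95 Å for Si4-O1 is 0.01 Å longer than the calculated value and counts as a hit.

To ask how far each bond has come, we need a measure, and here bond orders are Wiberg bond orders in the IAO basis and charges are IAO charges, at B3LYP-D3(BJ)/def2-SVP. The two bonds to silicon show Si4-O1 with a bond order of 0.44 at the transition state and Si4-C2 with a bond order of 0.41. The carbon framework shows C2-C7 with a bond order of 1.38 and C7-O1 with a bond order of 1.36.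

The charges are worth a look too, each beside its value at the start. Side by side for silicon stand Si4 with a charge of 0.63 e at the reactant end of the path and Si4 with a charge of 0.76 e at the transition state. For the oxygen the two values are O1 with a charge of -0.40 e at the reactant end of the path and O1 with a charge of -0.51 e at the transition state. For the carbon, next come C2 with a charge of -0.57 e at the reactant end of the path and C2 with a charge of -0.52 e at the transition state.

Look then at the motion along the imaginary mode: Si4-O1 makes up 34% of the stretching of the two forming and breaking bonds in the imaginary mode, and Si4-C2 makes up 66% of the stretching of the two forming and breaking bonds in the imaginary mode.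

Finally, take the progress of each bond in turn. Si4-O1 has made 54% of its change in bond order at the transition state, and Si4-C2 has made 55% of its change in bond order. At the transition state, Si4-C2 and Si4-O1 are about equally far along. On average the two forming and breaking bonds stand at 55% of their change in bond order at the transition state, with a synchronicity of 0.99 at the transition state. As to where the saddle point stands, the blind forecast that the transition state would be central holds: the saddle point is central.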